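`CCC[C:5](COC)=[O+:1][BH-:9](C)C`

A: C5 carries a propyl chain and a methoxymethyl group and is double-bonded to O1, which bears the formal positive charge. O1 is also bonded to B9, which holds two methyl groups and H9 and bears the formal negative charge. C5 has no hydrogen as drawn. Here is the step: `CCC[C:5](COC)=[O+:1][BH-:9](C)C>>CCC[C@@H:5](COC)[O:1][B:9](C)C`

B: Which bonds must change?

A: H9-C5 forms and B9-H9 breaks. C5-O1 drops to a single bond. B9 and C5 are both bonded to O1, so H9 passes between two atoms that share a neighbour. The product as drawn has no formal charges, and its boron atom holds O1 and the two methyl groups.

B: How do you class it?

A: As drawn, from left to right, this step is a hydride shift from boron to carbon in the Lewis adduct of a borane and a carbonyl compound.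

B: The drawing gives the bonds and leaves the energies open. Where was the geometry found?

A: The saddle point and the minima on both sides were optimised at B3LYP-D3(BJ)/def2-SVP. Every other level here is a single point on those geometries.

B: Then two questions stand open. How far does the barrier differ from level to level, and how high is it at each one?

A: Take the reference for the numbers: what follows is electronic energy at B3LYP-D3(BJ)/def2-SVP in the gas phase, with each barrier counted from the reactant at its lowest located minimum, wherever nothing else is named.

B: Start with the other basis set, B3LYP-D3(BJ)/6-31G(d). What does that single point do to the barrier?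

A: With B3LYP-D3(BJ)/def2-SVP as the reference, B3LYP-D3(BJ)/6-31G(d)//B3LYP-D3(BJ)/def2-SVP moves the barrier, counted from the reactant at its lowest located minimum, by no more than 0.8 kcal/mol, in electronic energy in the gas phase: the two values count as about the same.

B: And the other functional with its own basis set, ωB97X-D/6-311+G(d,p)?

A: With B3LYP-D3(BJ)/def2-SVP as the reference, ωB97X-D/6-311+G(d,p)//B3LYP-D3(BJ)/def2-SVP moves the barrier, counted from the reactant at its lowest located minimum, by no more than 0.9 kcal/mol, in electronic energy in the gas phase: the two values count as about the same.

B: So how high is the barrier itself, level by level?

A: For this hydrogen transfer from B9 to C5, the barrier in electronic energy above the reactant at its lowest located minimum in the gas phase, always with the saddle point and the minima on both sides as optimised at B3LYP-D3(BJ)/def2-SVP, comes to 13.7 kcal/mol at B3LYP-D3(BJ)/def2-SVP, 12.9 kcal/mol at B3LYP-D3(BJ)/6-31G(d) and 12.8 kcal/mol at ωB97X-D/6-311+G(d,p).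

B: Now the far end of the path, where C5 carries the former H9. What energy separates the reactant from the product?

A: The calculation finds a -40.3 kcal/mol reaction energy between the reactant and the product, each at its lowest located minimum, in electronic energy at B3LYP-D3(BJ)/def2-SVP in the gas phase. Next comes a -40.1 kcal/mol reaction energy between the reactant and the product, each at its lowest located minimum, in electronic energy at B3LYP-D3(BJ)/6-31G(d)//B3LYP-D3(BJ)/def2-SVP in the gas phase. The remaining single point brings a -41.2 kcal/mol reaction energy between the reactant and the product, each at its lowest located minimum, in electronic energy at ωB97X-D/6-311+G(d,p)//B3LYP-D3(BJ)/def2-SVP in the gas phase.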